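Take the step as drawn: `c12c(c(cn2S(c2n3c(n[c:9]2[Cl:3])scc3)(=O)=O)/C(=N/N/C(=N\[H])N)C)cccc1.C1CCC[NH:5]1>>n12c(scc1)n[c:9]([NH+:5]1CCCC1)c2S(=O)(n1cc(/C(C)=N/N/C(=N\[H])N)c2ccccc12)=O.[Cl-:3]`. In the substrate, C9 is a ring carbon that carries Cl3. Its two ring neighbours are a ring nitrogen and the carbon that bears the sulfonyl group. The pyrrolidine is a saturated five-membered ring. Its nitrogen, N5, carries one hydrogen. In the product, C9-N5 is a new bond and C9-Cl3 is lost. N5 keeps its hydrogen and bears a positive charge, and chloride is the second product.

The drawing shows an attack by a neutral amine at a chlorine-bearing heteroaryl carbon.

How high is the barrier of this step? In which kind of energy is it given, and from which zero is it counted? One saddle point can carry several correct numbers, and each of them needs its setting.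

One convention applies: the scale is gas-phase electronic energy, from the separated molecules, except where stated. The neural network potential OrbMol v2 yielded both energies and geometries. For the attack of N5 on C9, the calculation shows a barrier of 14.7 kcal/mol in electronic energy above the separate molecules. The path started from one starting conformer.

What becomes of this number when the kind of energy changes? The treatment of low modes after Grimme places the entropy of each vibration between that of a harmonic oscillator and that of a free rotor, the softer the vibration the closer to the rotor, while zero-point energy and enthalpy stay harmonic. With that treatment, the saddle point stands at a barrier of 30.8 kcal/mol in free energy (298 K, 1 atm, low modes treated after Grimme) above the separated molecules. In free energy, the barrier from the separate molecules is 16.1 kcal/mol higher than in electronic energy.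

From where is the barrier counted? Two partners offer two zeros, and each gives its own number. In electronic energy, the second zero gives a barrier of 23.2 kcal/mol in electronic energy above the partners' complex. The electronic barrier is 8.5 kcal/mol higher from the complex of both partners than from the separated molecules. The free energy comes out as a barrier of 25.6 kcal/mol in free energy above the partners' complex.

Where does the step lead? This step has an 8.7 kcal/mol reaction energy in electronic energy between the two end minima, the products lying together as an ion pair (the zero here is the complex, not the separated molecules). The potential stands in for ωB97M-V/def2-TZVPD. The energy of the saddle point was lowered by three tenths of a kcal/mol, a correction fitted to DFT on steps of this kind.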